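The forecaster saw only the drawn structures, the list of changing bonds, the level and the medium; no number of the calculation was available to it. The reactant `C/[N:7]=[C:4](N)/[C:6](C)=[C:1](\C)N` is an open chain of four reacting atoms, N7, C4, C6 and C1. N7 bears a methyl group, C4 an amino group, C6 a methyl group, and C1 both a methyl and an amino group. In the product `C[N:7]1[C:4](N)=[C:6](C)[C:1]1(C)N` the same four atoms make a four-membered ring. C1-N7 forms. C6-C1 drops to a single bond, C4-C6 rises to a double bond, and C4-N7 drops to a single bond. None of the drawn bonds is lost entirely, and the product side is one molecule.

The forecaster reasoned that the closure is a four-electron electrocyclic process in which the two chain ends twist toward each other. It reasoned that the amino groups and the methyl group on nitrogen load the chain with electron density at both ends. That loading was expected to stabilise the partly pyramidal ends at the transition state, and the forecaster thought that this would take something off the barrier. Against this, the forecaster argued that the product gives up the extended conjugation of the chain and takes on the cost of a small ring. The closure should therefore cost energy overall, and the barrier was expected to remain that of a thermally hard ring closure. The forecaster inferred that a product lying above the reactant should go with a late transition state. The forming bond was expected to look like a stretched single bond there.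

The geometry of the saddle point comes before its energy. The reacting atoms form a ring of four atoms, and the calculation gives C1-N7 measuring 2.06 Å at the transition state. A word on definitions: bond orders are Wiberg bond orders in the IAO basis and charges are IAO charges, at B3LYP-D3(BJ)/def2-SVP on the data set's geometries. On that footing the calculation gives a C1-N7 bond order of 0.43 at the transition state, and C1-N7 stands at 45% of its change in bond order. For the rest of the ring the calculation gives a C6-C1 bond order of 1.11, a C4-C6 bond order of 1.43 and a C4-N7 bond order of 1.30. At the two atoms that join, the calculation finds C1 with a charge of 0.26 e and N7 with a charge of -0.40 e.

The question of height needs a convention: unless something else is named, an energy here is an electronic energy at B3LYP-D3/TZVP in the gas phase, and a barrier is counted from the reactant as the data set optimised it on its own. Bond orders and charges are ours, at B3LYP-D3(BJ)/def2-SVP on the geometries of the RGD1 data set; the energies are that set's own, at B3LYP-D3/TZVP; the set assigned the saddle point to this reaction with a trained classifier, and it reports no path followed from it at a DFT level. For the ring closure the calculation gives a 33.6 kcal/mol barrier in electronic energy at B3LYP-D3/TZVP in the gas phase (above the reactant as the data set optimised it on its own). Between the two sides it gives a 21.7 kcal/mol reaction energy in electronic energy at B3LYP-D3/TZVP in the gas phase (between the molecules of the two sides, each as the data set optimised it on its own). For the ring opening, the back reaction, it gives an 11.9 kcal/mol reverse barrier in electronic energy at B3LYP-D3/TZVP in the gas phase (above the product as the data set optimised it on its own).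

The verdicts are taken item by item. On the barrier: the blind forecast of 35.0 kcal/mol for the barrier in electronic energy at B3LYP-D3/TZVP in the gas phase (above the reactant as the data set optimised it on its own) lies 1.4 kcal/mol over the calculated value and counts as a hit. On the length of the forming bond: the blind forecast of 2.00 Å for C1-N7 at the transition state is 0.06 Å shorter than the calculated value and counts as a hit. On the position of the saddle point: the blind forecast that the transition state would be late does not hold: the saddle point is central.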